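Two groups sit near the reacting atoms in `CCC=[C:5]=[O:1].O=[C:8]=[CH:2]C(F)(F)F>>CC/C=[C:5]1/[O:1][C:8](=O)[C@H:2]1C(F)(F)F`: a trifluoromethyl group on C2, and an ethyl group on the carbon next to C5. As drawn, from left to right, this step is a [2+2] cycloaddition of two ketenes to a 4-alkylidene beta-lactone (the diketene type).

The left-hand molecule with the ethyl group is a ketene whose central carbon is C5, doubly bonded to O1 on one side and, on the other, to a carbon carrying one hydrogen and the ethyl group. The second ketene has C8 as its central carbon, doubly bonded to its own oxygen and to C2, and C2 carries one hydrogen beside the trifluoromethyl group. On the right stands a single molecule built on a four-membered ring of C5, O1, C8 and C2. C2-C5 is a new carbon-carbon bond, and C8-O1 is a new carbon-oxygen bond. C2-C8 drops to a single bond, and C5-O1 drops to a single bond. In the product, C8 is the carbonyl carbon of the lactone and O1 is the ring oxygen. C5 carries a double bond out of the ring to the carbon with the ethyl group. C2 is drawn as a stereocentre.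

The energies are electronic, in the gas phase; each reaction energy is taken between the separate, relaxed molecules of the two sides; the two levels differ in how the energy is computed, not in the structures: the geometries are those of B3LYP-D3(BJ)/def2-SVP. From B3LYP-D3(BJ)/def2-SVP to B3LYP-D3(BJ)/def2-TZVP this step's reaction energy goes from -30.3 kcal/mol to -22.2 kcal/mol; the shift is +8.1 kcal/mol. Within the class, over 134 counted steps, the median shift is +6.4 kcal/mol and eight of ten fall between +5.9 kcal/mol and +7.2 kcal/mol; not among those counted, this step lies over that span. For a further step of this class, add 6.4 kcal/mol to its reaction energy at B3LYP-D3(BJ)/def2-SVP to estimate the one at B3LYP-D3(BJ)/def2-TZVP, give or take 0.8 kcal/mol (how far that span reaches from its median); the margin is on the shift between the two levels alone, not on how accurate either level is. On this step: -30.3 kcal/mol plus 6.4 kcal/mol gives -23.9 kcal/mol; the calculation at B3LYP-D3(BJ)/def2-TZVP has -22.2 kcal/mol; the difference, 1.7 kcal/mol, is outside the margin. This step's reaction energy is better taken from ωB97M-V/def2-TZVP, which on the same geometries gives -29.0 kcal/mol.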